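As drawn in `Brc1ccc([C@@H:7]2[CH:2]=[CH:5][CH2:1]2)cc1>>Brc1ccc(/[CH:7]=[CH:2]\[CH:5]=[CH2:1])cc1`, a para-bromophenyl group sits on C7, a saturated ring carbon that also bears one hydrogen and is a stereocentre. The two ring neighbours of C7 differ: C2 is a carbon of the ring's only double bond, whereas C1 is a methylene carbon. C2 is joined by that double bond to C5, and C5 is joined by a single bond to C1, which closes the ring back to C7. The reactant is a cyclobutene, a four-membered carbon ring with one double bond and one aryl substituent. The bromine stands para to the point of attachment on the aryl ring and takes part in none of the bond changes. On the product side there is an open chain, with the aryl group at one end and a methylene end at the other. Atom by atom, C7 carries the aryl group at one end of the chain and C1 is the methylene end. These two carbons are bonded in the reactant and unbonded in the product: C7-C1 breaks. C7-C2 rises to a double bond, and C5-C1 rises to a double bond. C2-C5, the double bond of the reactant, drops to a single bond. One bond breaks and none forms: the step is the ring opening of a cyclobutene to a conjugated diene, an isomerisation. Each carbon keeps its hydrogens, two on C1 and one each on C2, C5 and C7. No hydrogen moves, and every atom stays formally neutral. The stereocentre at C7 is gone in the product, where C7 is a doubly bonded carbon, and the chain is drawn with the aryl group and C5 cis across C7-C2.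

No structure was relaxed in a solvent: each number there rests on single points at the gas-phase geometries and is set against the gas phase; energies are electronic, at B3LYP-D3(BJ)/def2-SVP, the barrier counted from the minimum at the reactant end of the path; 0.5 kcal/mol or less counts as about the same. The calculation finds for this ring opening a barrier of 35.4 kcal/mol in the gas phase. For acetonitrile, the conductor-like model lowers the barrier by 0.3 kcal/mol; SMD raises it by 0.2 kcal/mol: both count as about the same as in the gas phase. For toluene, the conductor-like model lowers the barrier by 0.2 kcal/mol; SMD raises it by 0.5 kcal/mol: both count as about the same as in the gas phase. Between the two solvents in the conductor-like model the barrier differs by 0.1 kcal/mol, which counts as about the same. Charges are IAO charges. The labelled atoms are the ring carbons of the reactant, C1, C2, C5 and C7: C7-C1 breaks, C7-C2 and C5-C1 rise to double bonds, and C2-C5 drops to a single bond. Signs aside, the labelled atoms bear about as much charge at the transition state as at the reactant end of the path. In every 100 steps computed alike whose labelled atoms bear about as much charge, signs aside, at the transition state, acetonitrile in the conductor-like model lowers the barrier in 51, raises it in 16 and leaves it about the same in 33: this step belongs to the 33 with about the same barrier; in SMD acetonitrile leaves this step's barrier about the same.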